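`C[C:5]#[N+:4][CH2-:8].C[C:1](Oc1ccccc1)=[CH2:2]`

Notes to self on seven partners for one dipole. The dipole never changes: `C[C:5]#[N+:4][CH2-:8]`, with a methyl group on C5, then N4, then the methylene end C8 carrying the formal negative charge. The alkene always has a bare methylene, C2, at one end. Its other carbon, C1, bears a methyl group plus the group that varies, as in `C[C:1](Oc1ccccc1)=[CH2:2]`. The full reaction for that phenoxy member, as drawn: `C[C:5]#[N+:4][CH2-:8].C[C:1](Oc1ccccc1)=[CH2:2]>>C[C:5]1=[N:4][CH2:8][CH2:2][C@:1]1(C)Oc1ccccc1`. Two bonds form, C5-C1 and C8-C2, while C1-C2 drops to a single bond and C5-N4 drops from a triple to a double bond. The product has a five-membered ring holding one nitrogen.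

The varied groups sort by the atom attached to C1. In the phenoxy member that atom is an oxygen, which leads on to a benzene ring. The propanoyl member `C=C(C)C(=O)CC` and the trifluoroacetyl member `C=C(C)C(=O)C(F)(F)F` put a carbonyl carbon there. The dimethoxymethyl member `C=C(C)C(OC)OC` and the 1,3-dioxolan-2-yl member `C=C(C)C1OCCO1` put a carbon bearing two oxygens there, open-chain in the one and tied into a five-membered ring in the other. The (methoxycarbonyl)methyl member `C=C(C)CC(=O)OC` puts a methylene there, and the ester hangs on that methylene. The cyclobutyl member `C=C(C)C1CCC1` has a carbon of a four-membered ring there.

The forecaster reasoned that the dipole would act mainly as the electron donor. The forecaster expected that the barrier would fall as the group on C1 pulled electron density out of the double bond and would rise as the group pushed density in. The trifluoroacetyl group should give the lowest barrier, with the propanoyl group next. The two groups with paired oxygens should come after those, withdrawing inductively. The forecaster thought that the dioxolane ring would come slightly ahead of the two free methoxy arms, being the more compact at C1. The insulated ester should sit in the middle. The cyclobutyl member would be slow as a plain alkyl case. The phenoxy member should have the highest barrier of all, with its oxygen lone pair donating into the double bond.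

Now the barriers. Unless the sentence names something else, read every energy as electronic energy at ωB97M-V/def2-TZVP on geometries from B3LYP-D3(BJ)/def2-SVP in the gas phase and every barrier as measured from the separated molecules. The blind forecast that the barriers would rise in the order the trifluoroacetyl member, the propanoyl member, the 1,3-dioxolan-2-yl member, the dimethoxymethyl member, the (methoxycarbonyl)methyl member, the cyclobutyl member and the phenoxy member holds as far as the calculation tells them apart: in rising order of the barrier in electronic energy above the separated molecules at ωB97M-V/def2-TZVP//B3LYP-D3(BJ)/def2-SVP in the gas phase: the trifluoroacetyl member, -3.8 kcal/mol; the propanoyl member, -0.2 kcal/mol; the 1,3-dioxolan-2-yl member, 5.1 kcal/mol, and the (methoxycarbonyl)methyl member, 5.8 kcal/mol, and the dimethoxymethyl member, 5.9 kcal/mol, about the same; the cyclobutyl member, 8.2 kcal/mol; the phenoxy member, 10.0 kcal/mol. The seven span a range of 13.8 kcal/mol between the lowest and the highest value of the barrier in electronic energy above the separated molecules at ωB97M-V/def2-TZVP//B3LYP-D3(BJ)/def2-SVP in the gas phase in the series.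

How far have the new bonds come at the transition state? The charges are IAO charges and the bond orders are of Wiberg's kind, in the IAO basis, at B3LYP-D3(BJ)/def2-SVP. The transition state is early in all seven members. Take the new bond C5-C1: in rising order of the share of its change in bond order that C5-C1 has made at the transition state: the trifluoroacetyl member, 7%; the propanoyl member, 14%; the 1,3-dioxolan-2-yl member, 21%, and the dimethoxymethyl member, 22%, and the (methoxycarbonyl)methyl member, 23%, and the cyclobutyl member, 23%, and the phenoxy member, 25%, about the same. For the other new bond, C8-C2 stands at 22% of its change in bond order at the transition state of the trifluoroacetyl member, and C8-C2 stands at 26% of its change in bond order at the transition state of the propanoyl member. In the phenoxy case, C5-C1 and C8-C2 are about equally far along at the transition state of the phenoxy member.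

Then the geometry. The two members with a carbonyl carbon on C1 have C5-C1 measuring 2.66 Å at the transition state of the trifluoroacetyl member and C5-C1 measuring 2.54 Å at the transition state of the propanoyl member. The two with paired oxygens have C5-C1 measuring 2.46 Å at the transition state of the 1,3-dioxolan-2-yl member and C5-C1 measuring 2.43 Å at the transition state of the dimethoxymethyl member. The remaining three have C5-C1 measuring 2.42 Å at the transition state of the (methoxycarbonyl)methyl member, C5-C1 measuring 2.42 Å at the transition state of the cyclobutyl member and C5-C1 measuring 2.33 Å at the transition state of the phenoxy member.

Does the C5-C1 distance at the transition state go along with the barrier?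

Among the seven members, in every pair that differs in both, the lower barrier in electronic energy above the separated molecules at ωB97M-V/def2-TZVP//B3LYP-D3(BJ)/def2-SVP in the gas phase goes with the longer C5-C1 distance at the transition state; in two further pairs the barrier differs though that distance does not.

Next, the charge on C1 at the same point. The two members with a carbonyl carbon there carry a charge of -0.04 e on C1 at the transition state of the trifluoroacetyl member and a charge of -0.04 e on C1 at the transition state of the propanoyl member. The two with paired oxygens carry a charge of -0.01 e on C1 at the transition state of the 1,3-dioxolan-2-yl member and a charge of -0.02 e on C1 at the transition state of the dimethoxymethyl member. The remaining three carry a charge of 0.01 e on C1 at the transition state of the (methoxycarbonyl)methyl member, a charge of 0.01 e on C1 at the transition state of the cyclobutyl member and a charge of 0.18 e on C1 at the transition state of the phenoxy member.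

Does the charge on C1 go along with the barrier?

Among the seven members, in every pair that differs in both, the lower barrier in electronic energy above the separated molecules at ωB97M-V/def2-TZVP//B3LYP-D3(BJ)/def2-SVP in the gas phase goes with the more negative charge on C1 at the transition state; in five further pairs the barrier differs though that charge does not.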